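`C[C:8]1(C)[CH:3]=[CH:2][C:6](CC#N)=[CH:7][S:4]1`

Two methyl groups sit on C8 in the reactant of `C[C:8]1(C)[CH:3]=[CH:2][C:6](CC#N)=[CH:7][S:4]1>>C[C:8](C)=[CH:3]/[CH:2]=[C:6](/CC#N)[CH:7]=[S:4]`.

The step drawn here, read from left to right, is a six-electron ring opening of a 2H-thiopyran, in which the bond from sulfur to the saturated ring carbon breaks, to an open-chain thiocarbonyl compound with a cis middle double bond.

The ring of `C[C:8]1(C)[CH:3]=[CH:2][C:6](CC#N)=[CH:7][S:4]1` holds six atoms: S4, C7, C6, C2, C3 and C8. S4 is bonded to C8 and C7 and carries no other group. C8 is bonded to C3 and carries no hydrogen. C3 and C2 each bear one hydrogen and are joined by a double bond. C6 and C7 are joined by a further double bond; C7 bears one hydrogen, and C6 bears a cyanomethyl group, a methylene carbon with a cyano group on it. S4-C8 breaks in this step, and the electrons of the ring are redrawn: C8-C3 rises to a double bond, C2-C6 rises to a double bond and S4-C7 rises to a double bond, while C3-C2 and C6-C7 each drop to a single bond. In the open chain of `C[C:8](C)=[CH:3]/[CH:2]=[C:6](\[CH:7]=[S:4])CC#N`, S4 is a terminal atom bound to C7 alone, and C8 is an alkene carbon at the far end, bearing its two methyl groups.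

Counted from the reactant at its lowest located minimum: electronic energies, gas phase, geometries from B3LYP-D3(BJ)/def2-SVP throughout. This step's barrier reads 30.8 kcal/mol at M06-2X/def2-TZVP and 32.2 kcal/mol at ωB97M-V/def2-TZVP, a move by +1.4 kcal/mol. In its class the 290 steps computed alike have a median move of +1.2 kcal/mol; eight of ten of those steps lie between +0.8 kcal/mol and +1.4 kcal/mol: this step lies at the upper edge of that span. What carries over to a next step computed alike is the barrier at M06-2X/def2-TZVP plus the class's median, with an allowance of 0.4 kcal/mol, as an estimate of the barrier at ωB97M-V/def2-TZVP: of the steps counted, eight of ten or more bear that out. Before anything is added, this step's two barriers stand 1.4 kcal/mol apart; the sum with the median, 32.0 kcal/mol, is 0.2 kcal/mol off, within the allowance. This step is one of the 290 steps counted.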